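The bonds to be made and broken are named by the atom labels of the reaction as drawn: `Cl[C:2]1=[CH:7]C[CH:1]=[CH:5]1.CC1(C)CC(C)(C)[C:9]1=[S:8]>>CC1(C)CC(C)(C)[C:9]12[C@H:7]1C[C@H:1]([CH:5]=[C:2]1Cl)[S:8]2`. The step drawn here, read from left to right, is a hetero-Diels-Alder reaction of a diene with a thiocarbonyl compound. Two bonds are new on the product side, C7-C9 and C1-S8, and no bond is drawn as cut apart. What is gone are double bonds: C7-C2 drops to a single bond, C5-C1 drops to a single bond, and C9-S8 drops to a single bond, while C2-C5 rises to a double bond. The diene `Cl[C:2]1=[CH:7]C[CH:1]=[CH:5]1` is a cyclopentadiene with one chlorine atom, a five-membered carbon ring in which a methylene carbon links C7 and C1, the two ends of the diene. The chlorine stands on C2, the ring neighbour of C7, and C7 and C1 each bear one hydrogen. The thiocarbonyl compound `CC1(C)CC(C)(C)[C:9]1=[S:8]` is a cyclobutanethione: S8 is bonded to C9 alone, and C9 is a member of a four-membered carbon ring. Both ring neighbours of C9 carry two methyl groups each, and the remaining ring atom is a methylene carbon. The product `CC1(C)CC(C)(C)[C:9]12[S:8][C@H:1]1[CH:5]=[C:2](Cl)[C@@H:7]2C1` is a single molecule with a six-membered ring of C9, C7, C2, C5, C1 and S8. The methylene carbon of the diene bridges C7 and C1 across this ring. C9 belongs to this ring and to the four-membered ring, as a spiro centre. The comparison is of electronic energies in the gas phase; the two levels differ in how the energy is computed, not in the structures: the geometries are those of B3LYP-D3(BJ)/def2-SVP; by reaction energy is meant the difference between the separate, relaxed molecules of the two sides. From B3LYP-D3(BJ)/def2-SVP to ωB97M-V/def2-TZVP this step's reaction energy goes from -21.9 kcal/mol to -23.1 kcal/mol; the shift is -1.2 kcal/mol. For this class (160 counted steps), the shift has a median of -3.8 kcal/mol, eight of ten from -5.9 kcal/mol to -1.6 kcal/mol; this step is among those counted and lies over that span. As to a further step of the class, the class's rule gives that step's reaction energy at ωB97M-V/def2-TZVP as the one at B3LYP-D3(BJ)/def2-SVP less 3.8 kcal/mol; 2.2 kcal/mol is the margin, as far as that span reaches from the median; the margin is on the shift between the two levels alone, not on how accurate either level is; a margin of more than half the median (2.2 kcal/mol on 3.8 kcal/mol) leaves the sign of the shift settled in eight cases of ten and its size open between -5.9 kcal/mol and -1.6 kcal/mol: what carries over is which way, not how far. This step by the rule: -21.9 kcal/mol less 3.8 kcal/mol comes to -25.7 kcal/mol; at ωB97M-V/def2-TZVP the calculation gives -23.1 kcal/mol; the two values lie 2.6 kcal/mol apart, outside the margin; if the 3.8 kcal/mol is left out, the gap comes to 1.2 kcal/mol, which is less: this step fares better without the rule.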